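Question: how does the triene `C=C/C=C\C=C\OC(F)(F)F` close to the ring `FC(F)(F)O[C@H]1C=CC=CC1`, where on the path does the transition state lie, and how high is the climb?

Start with the structures as drawn. The labelled reaction is `FC(F)(F)O/[CH:4]=[CH:5]/[CH:2]=[CH:6]\[CH:9]=[CH2:3]>>FC(F)(F)O[C@@H:4]1[CH2:3][CH:9]=[CH:6][CH:2]=[CH:5]1`. The reactant is an open chain of six carbon atoms that carries three double bonds. One end of the chain, C4, bears the trifluoromethoxy group through its oxygen atom. The other end, C3, is an unsubstituted methylene carbon. The middle double bond, C6-C2, is drawn cis, and the double bond C5-C4 next to the oxygen is drawn trans. In the product the chain is a six-membered ring, and C4 has become a stereocentre with four single bonds.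

The bonds that change can be read from the two drawings. C3-C4 forms, and this is the only new bond. C3-C9, C6-C2 and C5-C4 each drop to a single bond. C9-C6 and C2-C5 each rise to a double bond. No bond breaks.

What would one expect from the structures alone? The forecaster reasoned that the oxygen lone pair is damped by the trifluoromethyl group, so that the substituent should disturb the pi system only slightly. It reasoned that the group would turn outward as the ends rotate, and that its cost should therefore stay small. The forecaster expected a barrier close to that of the unsubstituted triene, perhaps somewhat raised by polarization at the terminal carbon and by lost conjugation with oxygen. For the position, the forecaster pictured a long forming bond and partly shifted double bonds, and it guessed a central transition state. The forecaster thought that ring closure and the shift of the pi bonds would happen in one motion, so that the path should run in a single stage.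

Now follow the path itself. For the conventions, the level is B3LYP-D3(BJ)/def2-SVP in the gas phase and the energies are given in electronic energy, unless something else is named; a barrier is counted from the minimum at the reactant end of the path; in addition, the bond orders are of Wiberg's kind, in the IAO basis.

Look at the distance between the two chain ends near the start of the stretch: 2% into the stretch of the path in which the bonds change, the electronic energy at B3LYP-D3(BJ)/def2-SVP in the gas phase stands at 9.1 kcal/mol above the minimum at the reactant end of the path; C3-C4 is 2.72 Å long (bond order 0.08).

Where does the top of the climb stand? According to the calculation, the transition state lies at 41% of the stretch of the path in which the bonds change. The climb to it comes out as a barrier of 16.1 kcal/mol in electronic energy above the minimum at the reactant end of the path at B3LYP-D3(BJ)/def2-SVP in the gas phase. On the same geometries the second level gives a barrier of 18.6 kcal/mol in electronic energy above the minimum at the reactant end of the path at ωB97M-V/def2-TZVP//B3LYP-D3(BJ)/def2-SVP in the gas phase.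

On the height: the blind forecast of 29.0 kcal/mol for the barrier in electronic energy above the minimum at the reactant end of the path at B3LYP-D3(BJ)/def2-SVP in the gas phase was 12.9 kcal/mol too high.

Concerning the place of the saddle point, the blind forecast that the transition state would be central does not hold: judged by how far the bond changes have come, the transition state is early.

Beyond the top, the thing to look at is again the new bond between the chain ends: 73% into the stretch of the path in which the bonds change, the electronic energy at B3LYP-D3(BJ)/def2-SVP in the gas phase stands at 4.2 kcal/mol above the minimum at the reactant end of the path; C3-C4 is 1.93 Å long (bond order 0.80).

The blind forecast that the path would run in one stage holds: the path runs in one stage.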